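I start with the drawings. The 3-chlorophenyl member runs as `C/[N+:5]([O-:4])=[CH:8]/c1cccc(Cl)c1.c1coc([C:2]#[CH:7])c1>>C[N:5]1[O:4][C:2](c2ccco2)=[CH:7][C@@H:8]1c1cccc(Cl)c1`. The cyclopropyl member runs as `C/[N+:5]([O-:4])=[CH:8]/C1CC1.c1coc([C:2]#[CH:7])c1>>C[N:5]1[O:4][C:2](c2ccco2)=[CH:7][C@H:8]1C1CC1`. I read the reacting atoms in both. N5 carries a methyl group and O4, and it is double-bonded to C8. C8 carries one hydrogen and the group that varies. The alkyne is the same in both: C7 is its end carbon with a hydrogen, and C2 carries the furan ring. Two bonds form, C8-C7 and O4-C2. C8-N5 drops to a single bond. C7-C2 goes from a triple to a double bond. N5, O4, C2, C7 and C8 end up in a five-membered ring.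

Where is the change? It sits directly on C8, an atom that gains a bond. O4-C2 forms two atoms away from it. Nothing else differs between the two reactions. I have three questions. What does the swap on C8 do to the barrier? Does the new bond at C8 come along differently from the new bond at O4? Where does each reaction end?

I take the barrier now. Unless something else is named, barriers are counted from the separated molecules and given in electronic energy, in the gas phase, at ωB97M-V/def2-TZVP//B3LYP-D3(BJ)/def2-SVP. With that settled, from the cyclopropyl member to the 3-chlorophenyl member the barrier in electronic energy above the separated molecules at ωB97M-V/def2-TZVP//B3LYP-D3(BJ)/def2-SVP in the gas phase goes up by 1.5 kcal/mol, from 13.5 kcal/mol to 15.0 kcal/mol.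

Now I look at each member's transition state. The group sits on C8. The bond to ask about is C8-C7, and then O4-C2. I need a measure for how far each has come. By bond order is meant the Wiberg bond order in the IAO basis, at B3LYP-D3(BJ)/def2-SVP. The place of the saddle point on the path comes next: the transition state is early in both members. Then I set the bonds of the two members side by side: the two members are about the same in the mean share of their change in bond order that the two forming bonds have made, the share of its change in bond order that C8-C7 has made, the share of its change in bond order that O4-C2 has made and the synchronicity, all at the transition state.

Now the products. Each reaction closes the same five-membered ring, and each carries its own group on C8. What does the calculation give for the end of the step? The reaction energy in electronic energy between the separate, relaxed molecules of the two sides at ωB97M-V/def2-TZVP//B3LYP-D3(BJ)/def2-SVP in the gas phase for the 3-chlorophenyl member, -48.6 kcal/mol, is higher than that for the cyclopropyl member, -52.1 kcal/mol.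

One check remains: how does the barrier look at the method that produced the geometries? In that comparison, the barrier in electronic energy above the separated molecules at B3LYP-D3(BJ)/def2-SVP in the gas phase for the 3-chlorophenyl member, 10.8 kcal/mol, is higher than that for the cyclopropyl member, 8.4 kcal/mol.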